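`CC/[CH:2]=[N+:3](/C)[O-:1].CNC(=O)[CH:9]=[CH2:4]`

The ring in which the bonds change holds five atoms at the saddle point, C2, N3, O1, C4 and C9, and the reaction as drawn shows where they come from: `CC/[CH:2]=[N+:3](/C)[O-:1].CNC(=O)[CH:9]=[CH2:4]>>CC[C@H:2]1[N:3](C)[O:1][CH2:4][C@@H:9]1C(=O)NC`.

As drawn, from left to right, this step is a 1,3-dipolar cycloaddition of a nitrone to an alkene.

What do the two sides show, atom by atom? On the left, C2 carries the ethyl group and is double-bonded to N3, which also carries a methyl group and O1. In the other molecule, C9 carries the methylcarbamoyl group and is double-bonded to the methylene end C4. Two bonds form, C2-C9 and O1-C4. C2-N3 drops to a single bond, and C9-C4 drops to a single bond. The product is a five-membered ring with the ethyl group on C2 and the methylcarbamoyl group on C9.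

Where was the saddle point found? It and the minima on both sides were optimised at B3LYP-D3(BJ)/def2-SVP, and every other level is a single point on those geometries. The transition state is endo, and the amide carbonyl group is s-cis to the reacting C9-C4 double bond.

Two questions stay open. How high is the barrier at each level? And how far does each single point stand from the level of the optimisation?

Counting a barrier takes a convention: the setting, unless another is named: electronic energy, B3LYP-D3(BJ)/def2-SVP, the gas phase, with a barrier measured from the separated molecules. For this saddle point the calculation finds a barrier that comes to 3.2 kcal/mol above the separated molecules, in electronic energy at B3LYP-D3(BJ)/def2-SVP in the gas phase.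

What does a single point with a second basis set give? It yields a barrier that comes to 2.9 kcal/mol above the separated molecules, in electronic energy at B3LYP-D3(BJ)/6-31G(d)//B3LYP-D3(BJ)/def2-SVP in the gas phase.

And a single point with another functional and a third basis set? This one yields a barrier that comes to 9.0 kcal/mol above the separated molecules, in electronic energy at ωB97X-D/6-311+G(d,p)//B3LYP-D3(BJ)/def2-SVP in the gas phase.

What energy separates the two sides of the reaction, the open molecules and the closed ring? The optimised structures have a reaction energy that comes to -30.5 kcal/mol between the separate, relaxed molecules of the two sides, in electronic energy at B3LYP-D3(BJ)/def2-SVP in the gas phase. The single point with the second basis set has a reaction energy that comes to -32.1 kcal/mol between the separate, relaxed molecules of the two sides, in electronic energy at B3LYP-D3(BJ)/6-31G(d)//B3LYP-D3(BJ)/def2-SVP in the gas phase. The remaining single point has a reaction energy that comes to -32.1 kcal/mol between the separate, relaxed molecules of the two sides, in electronic energy at ωB97X-D/6-311+G(d,p)//B3LYP-D3(BJ)/def2-SVP in the gas phase.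

That leaves the second question, taken in the same order. From B3LYP-D3(BJ)/def2-SVP to B3LYP-D3(BJ)/6-31G(d)//B3LYP-D3(BJ)/def2-SVP the barrier, counted from the separated molecules, moves by 0.3 kcal/mol: the two values count as about the same; both barriers are in electronic energy in the gas phase. For the other single point, from B3LYP-D3(BJ)/def2-SVP to ωB97X-D/6-311+G(d,p)//B3LYP-D3(BJ)/def2-SVP the barrier, counted from the separated molecules, rises by 5.8 kcal/mol; both barriers are in electronic energy in the gas phase.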